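Read the drawing for what sits on and next to the reacting carbons: `C[Si](C)(C)O[C:7]1=[CH:9][CH2:4][CH:6]=[C:10](C)[CH2:11]1>>C[Si](C)(C)O[c:7]1[cH:9][cH:4][cH:6][c:10](C)[cH:11]1.[H][H]`. As drawn, from left to right, this step is a loss of dihydrogen from a cyclohexa-1,4-diene to an arene. The reactant is a six-membered carbon ring with double bonds C7-C9 and C6-C10, and its two ring methylene carbons, C11 and C4, stand across the ring from each other. C11 lies between C7, which carries the trimethylsilyloxy group, and C10, which carries the methyl group. C4 lies between C9 and C6, and each of these two carbons bears one hydrogen and no further group. H11 is one of the two hydrogens on C11, and H4 is one of the two on C4. C11-H11 and H4-C4 break, and H4-H11 forms, which gives the dihydrogen product. The other product is the arene `C[c:10]1[cH:6][cH:4][cH:9][c:7](O[Si](C)(C)C)[cH:11]1`, a benzene ring with the trimethylsilyloxy group on C7 and the methyl group on C10, and with C11 between them. The six ring bonds, drawn as two double and four single bonds in the reactant, are drawn alike in this arene. As its zero a barrier has the reactant at its lowest located minimum; the level is B3LYP-D3(BJ)/def2-SVP throughout, and the kind of energy is electronic; the structures are the gas-phase ones throughout, and a solvent model is laid on them in single-point calculations. From the gas phase to a conductor-like polarizable continuum model of acetonitrile this step's barrier goes from 48.7 kcal/mol to 48.1 kcal/mol: the change of medium shifts the barrier by -0.6 kcal/mol. Across the 117 steps counted in this class, the barrier shifts by a median of -0.3 kcal/mol, in eight of ten steps by -0.5 kcal/mol to -0.1 kcal/mol; this step belongs to those counted and lies below that span. As for a further step of this class, the estimate of the barrier in the conductor-like model of acetonitrile is the value in the gas phase less 0.3 kcal/mol, in most cases within 0.2 kcal/mol, the farthest that the span runs from its median; the margin speaks of the shift alone and leaves open whether the continuum model is right; the margin of this class is larger than half of its median shift (0.2 kcal/mol against 0.3 kcal/mol): in eight of ten counted steps the barrier shifts the same way, by -0.5 kcal/mol at one end and -0.1 kcal/mol at the other. With this step's own numbers the rule reads 48.7 kcal/mol less 0.3 kcal/mol, or 48.4 kcal/mol, and the calculation in the conductor-like model of acetonitrile has 48.1 kcal/mol, so that 0.3 kcal/mol lies between the two, outside the margin; the barrier in the gas phase, left as it is, lies 0.6 kcal/mol from the value computed in the conductor-like model of acetonitrile.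

How often such an estimate holds was counted on some computed cases of the class; for further cases it may hold less often.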